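The question is how the step `CO[B:7](OC)[CH2:3][C:1](c1cccc(C#N)c1)=[O:5]>>CO[B:7](OC)[O:5][C:1](c1cccc(C#N)c1)=[CH2:3]` runs and how high its barrier stands.

B7 carries two methoxy groups and is bonded to C3, a methylene carbon. C3 is bonded to C1, which is the carbonyl carbon with O5 as its oxygen. C1 also bears an aryl ring with a cyano group in the meta position. As drawn, B7-O5 forms and B7-C3 breaks. C3-C1 rises to a double bond, and C1-O5 drops to a single bond. As drawn, from left to right, this step is a 1,3-shift of boron from carbon to oxygen in an alpha-boryl ketone.

The forecaster reasoned that O5 would use a lone pair to reach into the empty p orbital on B7, and that the electron pair of B7-C3 would slide toward C3-C1. It argued that the two methoxy groups should lower the Lewis acidity of boron and raise the barrier. The forecaster judged that the cyano group would have a small net effect on that barrier. The forecaster reasoned that boron should be strongly electrophilic and oxygen a good donor, so B7-O5 should develop before B7-C3 had broken appreciably. It pictured a single concerted stage for this change. The forecaster expected the stronger boron-oxygen bond to make the step exothermic. Since the boron-oxygen contact should begin at long range, the forecaster concluded that the transition state would lie early.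

Unless something else is named, an energy here is an electronic energy at B3LYP-D3(BJ)/def2-SVP in the gas phase, and a barrier is counted from the minimum at the reactant end of the path. The bond orders are of Wiberg's kind, in the IAO basis.

The atom to look at on the climb is B7, with its bonds B7-O5 and B7-C3. 26% into the stretch of the path in which the bonds change, the electronic energy at B3LYP-D3(BJ)/def2-SVP in the gas phase stands at 26.1 kcal/mol above the minimum at the reactant end of the path; B7-O5 is 1.75 Å long (bond order 0.43), B7-C3 is 1.73 Å long (0.74).

Where does the transition state lie? The transition state lies at 36% of the stretch of the path in which the bonds change. The blind forecast that the transition state would be early does not hold: the two forming and breaking bonds have made 52% of their change in bond order at the transition state, on average: by that measure (under 40% early, over 60% late) it is central; where it lies on the way, in per cent of the stretch, is another measure.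

How high does that saddle point stand? The calculation gives a barrier of 27.7 kcal/mol in electronic energy above the minimum at the reactant end of the path at ωB97M-V/def2-TZVP//B3LYP-D3(BJ)/def2-SVP in the gas phase. The path itself has a barrier of 30.0 kcal/mol in electronic energy above the minimum at the reactant end of the path at B3LYP-D3(BJ)/def2-SVP in the gas phase. The blind forecast of 19.0 kcal/mol for the barrier in electronic energy above the minimum at the reactant end of the path at B3LYP-D3(BJ)/def2-SVP in the gas phase was 11.0 kcal/mol too low.

Do the two bonds at B7 change together or one after the other? B7-O5 is half changed at 31% of the stretch of the path in which the bonds change, and B7-C3 is half changed at 38% of that stretch. Concerning their sequence, the blind forecast that B7-O5 would change before B7-C3 along the path has the numbers leaning for it: they put B7-O5 ahead, though not by enough on every measure for a firm call.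

Then B7-C3 and B7-O5 are the bonds to read again. 76% into the stretch of the path in which the bonds change, the electronic energy at B3LYP-D3(BJ)/def2-SVP in the gas phase stands at 7.3 kcal/mol above the minimum at the reactant end of the path; B7-O5 is 1.41 Å long (bond order 0.93), B7-C3 is 2.57 Å long (0.03). The point at 76% of that stretch is not the path's end: its energy stands 16.6 kcal/mol above the minimum at the product end of the path. The step has a reaction energy of -9.3 kcal/mol in electronic energy between the minima at the two ends of the path at B3LYP-D3(BJ)/def2-SVP in the gas phase.

In how many stages do the bonds change? The blind forecast that the path would run in one stage holds: along the path the bonds change in one stage.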